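`[H]/[C-:2]=C(\N)[N+:1]([C:8](=C)C)=[CH2:9]`

Student: Which bonds change in this step, how high is its barrier, and what margin do I keep on a further step like it?

Tutor: Start with what sits on the reacting atoms as drawn: a single hydrogen and a negative formal charge on the carbon C2, and a positive formal charge and three carbon neighbours on the nitrogen N1, in `[H]/[C-:2]=C(\N)[N+:1]([C:8](=C)C)=[CH2:9]>>C=[C:8](C)/[CH:2]=C(/N)[N:1]=[CH2:9]`. The bonds that change in this step: a carbon-carbon bond forms and a carbon-nitrogen bond breaks; the members of its class, steps that start from one molecule, drawn from a public data set and recomputed here, share this pattern. For the class it counts which bonds change and which of them share an atom, nothing else in the molecule; no member has more than 10 non-hydrogen atoms.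

The reactant is one open molecule with no ring, and it carries two formal charges of opposite sign. C2 has a double bond to a carbon that bears an amino group, and that same carbon is bonded to N1. A second neighbour of N1 is the methylene carbon C9, held by a double bond. The third is C8, which bears a methyl group and a methylene end held by a double bond. Between C2 and C8 lie the amino-bearing carbon and N1, a chain of four atoms counted from end to end.

In this step C8-N1 breaks and C8-C2 forms, so C8 exchanges N1 for C2 as its partner. The product carries no formal charge: C2 now bears its hydrogen and C8, and N1 has two carbon neighbours, C9 and the amino-bearing carbon.

Measured from the minimum at the reactant end of the path, the two barriers share one level, B3LYP-D3(BJ)/def2-SVP in the gas phase, which also gave geometries and harmonic frequencies; in this class one molecule passes through the saddle point. Zero-point energy is what a molecule's vibrations keep at absolute zero; a barrier takes in its change from starting point to saddle point. With zero-point energy the barrier of this step reads 11.7 kcal/mol, in electronic energy 13.3 kcal/mol: they differ by the correction, -1.6 kcal/mol. 135 steps counted for the class: a median correction of -1.7 kcal/mol, four in five between -2.8 kcal/mol and -1.0 kcal/mol; this step's correction lies inside that range. The rule to carry over: electronic barrier less 1.7 kcal/mol gives the barrier with zero-point energy, within 1.1 kcal/mol for at least four in five counted steps. Applied here the rule yields 11.6 kcal/mol, the calculation 11.7 kcal/mol; that leaves 0.1 kcal/mol, which is inside the margin.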